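Student: Can you take me through this step bond by bond, from the two starting molecules onward, and tell me how high its barrier is?

Tutor: Gladly. Let us begin with the bonds, on the reaction as drawn: `C/[N:6]=[N+:2](\C)[N-:7]C1CC1.FC(F)[C:9]#[CH:5]>>C[N:6]1[N:2](C)[N:7](C2CC2)[CH:5]=[C:9]1C(F)F`. Two bonds have to be made, N6-C9 and N7-C5, and nothing on the drawing is broken outright. N6-N2 drops to a single bond. C9-C5 drops to a double bond. N2-N7 is drawn as a single bond on both sides.

Now read the atoms. Take the chain of three nitrogens in `C/[N:6]=[N+:2](\C)[N-:7]C1CC1`: N6 carries a methyl group, N2 in the middle carries a methyl group and the formal positive charge, and N7 carries a cyclopropyl group and the formal negative charge. The alkyne `FC(F)[C:9]#[CH:5]` has C5 at its terminal end, with one hydrogen, and C9 bears the difluoromethyl group. N6 pairs with C9 and N7 pairs with C5, so the two ends of the chain are joined across the alkyne. Each alkyne carbon gets one new partner from the chain, and N2 in the middle takes no new bond. On the right, `CN1C(C(F)F)=CN(C2CC2)N1C` holds a new ring of five atoms, and the formal charges are gone.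

The step drawn here, read from left to right, is a 1,3-dipolar cycloaddition of an azimine to an alkyne.

The drawing leaves some things open, and for those we turn to the calculation. Two conventions come in here. Unless something else is named, an energy here is an electronic energy at B3LYP-D3(BJ)/def2-SVP in the gas phase, and a barrier is counted from the complex of the two partners. Also, bond orders are Wiberg bond orders in the IAO basis.

How many stages does the path have? The path runs in one stage. Where on the path does the transition state lie? The transition state lies at 43% of the stretch of the path in which the bonds change. Judged by how far the bond changes have come, the transition state is early. Now watch the pairs N6 and C9, N7 and C5: at 43% of the stretch of the path in which the bonds change the electronic energy at B3LYP-D3(BJ)/def2-SVP in the gas phase is 15.9 kcal/mol above the complex of the two partners, with N6-C9 at 2.18 Å (bond order 0.33), N7-C5 at 2.11 Å (0.36).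

How high is the barrier you asked about? The calculation gives a barrier of 15.9 kcal/mol in electronic energy above the complex of the two partners at B3LYP-D3(BJ)/def2-SVP in the gas phase. A second level gives a barrier of 17.9 kcal/mol in electronic energy above the complex of the two partners at ωB97M-V/def2-TZVP//B3LYP-D3(BJ)/def2-SVP in the gas phase.

Now return to N6-C9 and N7-C5 on the other side of the barrier: at 98% of the stretch of the path in which the bonds change the electronic energy at B3LYP-D3(BJ)/def2-SVP in the gas phase is 29.3 kcal/mol below the complex of the two partners, with N6-C9 at 1.53 Å (bond order 1.00), N7-C5 at 1.49 Å (0.98). At 98% of that stretch the path is not yet at its end: the energy there lies 15.7 kcal/mol above the minimum at the product end of the path. The step as drawn has a -45.0 kcal/mol reaction energy in electronic energy between the minima at the two ends of the path at B3LYP-D3(BJ)/def2-SVP in the gas phase.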